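`O=c1n(c[c:2](c(N)n1)[CH:8]=[CH2:1])[C@H]1[C@@H]([C@H](O)[C@@H](C)O1)O.[C:3](C)(C)C`

The forecaster thought first about the radical centre C3 and the terminal vinyl carbon C1. As drawn, the step reads `O=c1n(c[c:2](c(N)n1)[CH:8]=[CH2:1])[C@H]1[C@@H]([C@H](O)[C@@H](C)O1)O.[C:3](C)(C)C>>c1([c:2]([CH:8][CH2:1][C:3](C)(C)C)cn(c(=O)n1)[C@H]1[C@@H]([C@@H]([C@H](O1)C)O)O)N`. As drawn, the step is an attack of a carbon radical at the methylene end of a vinyl arene. The substrate is a six-membered ring with a carbonyl group between its two nitrogens. A sugar sits on one of those nitrogens, and ring carbon C2 bears the vinyl group next to the carbon that carries the amino group. In the tert-butyl radical the unpaired electron sits on C3, which bears three methyl groups. In the product C1 and C3 are joined and C8 carries the unpaired electron. The new bond is C1-C3, and C1-C8 becomes a single bond.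

The forecaster reasoned that the unpaired electron on C8 would spread into the cytosine ring, much as in a benzylic radical. It concluded that this conjugation would stabilise the developing radical and keep the electronic barrier down. It reasoned that the carbonyl group and ring nitrogens would help a nucleophilic radical, and that the amino group would partly offset this. It argued that counting from the two partners in contact would spare the barrier most of the translational entropy penalty. It expected the soft modes of that floppy pair to stiffen at the saddle point, and that stiffening should add some free energy on top of the electronic barrier.

From the structures the step should be clearly exothermic. The forecaster inferred an early transition state from this. It expected the forming C1-C3 bond to remain long there, and it thought that repulsion from the tertiary centre would push the separation slightly further.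

For the numbers that now come in, values are gas-phase free energy (298 K, 1 atm, low modes treated after Grimme), measured from the partners' complex. Geometries and energies were taken from the neural network potential OrbMol v2. The calculation finds a barrier of 8.5 kcal/mol; the blind forecast of 7.0 kcal/mol for the barrier turned out 1.5 kcal/mol too low. For the step as a whole there is a reaction energy that comes to -22.2 kcal/mol between the minima at either end. Only one starting conformer and arrangement of the partners was followed.

The optimised structures show C1-C8 measuring 1.33 Å at the path's start, C1-C8 at 1.35 Å in the transition state and C1-C8 at 1.49 Å at the product end of the path. For the link between C8 and the ring they show C8-C2 at 1.47 Å at the start of the path, C8-C2 at 1.46 Å in the transition structure and C8-C2 at 1.40 Å at the product end. The new bond appears with C1-C3 of length 1.55 Å at the path's end and C1-C3 at 2.30 Å at the transition state; the forecast of 2.33 Å for C1-C3 proved 0.03 Å too long. The potential stands in for ωB97M-V in def2-TZVPD.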